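In `C[c:1]1[n:3][n:8](-c2cccc(C(=O)C(F)(F)F)c2)[c:4](=O)[o:2]1>>C[C:1]#[N+:3][N-:8]c1cccc(C(=O)C(F)(F)F)c1.O=[C:4]=[O:2]`, two bonds have to break, C1-O2 and N8-C4, and none has to form between atoms that were apart, which cuts the ring of the reactant into two fragments. That reactant is a neutral five-membered ring of two carbons, two adjacent nitrogens and one oxygen, with one exocyclic carbonyl oxygen. Its ring atoms are joined in the sequence C1, N3, N8, C4, O2, and O2 closes the ring back onto C1. C1 carries a methyl group, and C4, which stands between N8 and O2, carries the carbonyl oxygen. N3 carries no substituent. N8 carries a phenyl ring, and a trifluoroacetyl group stands on that ring at the meta position relative to N8. The fragment holding C4 and O2 is carbon dioxide, in which C4-O2 rises to a double bond and C4 is bound to its two oxygens alone. The fragment holding C1, N3 and N8 is an open chain: C1 and N3 are joined by a triple bond, N3 bears a formal positive charge, and N8 bears a formal negative charge. Of this reaction's class 33 reactions are computed by us and summarised on a card (the numbers of one class's reactions, counted together); each is, as drawn, a loss of carbon dioxide from a 1,3,4-oxadiazol-2(3H)-one to a nitrile imine; these reactions all start from a 1,3,4-oxadiazol-2(3H)-one with a methyl, phenyl or pentafluorophenyl group at position 5 and a carbon-bound group on the nitrogen at position 3. At ωB97M-V/def2-TZVP//B3LYP-D3(BJ)/def2-SVP in the gas phase, all energies are electronic; a barrier counts from the minimum at the reactant end of the path. The card's median barrier is 59.2 kcal/mol, and eight of ten of its barriers lie between 57.3 kcal/mol and 60.1 kcal/mol. Estimating each member by the median of all the others gives a mean absolute error of 0.9 kcal/mol, and 88% of the members come out within two kcal/mol. The other members' median gives this reaction 59.2 kcal/mol. The calculation on this reaction itself puts the barrier at 58.9 kcal/mol. Among the card's barriers this one lies inside the span that holds eight of ten. Estimate and calculation lie 0.3 kcal/mol apart, the estimate too high; on the mean the card errs by 0.9 kcal/mol, so this miss is the smaller. At the saddle point, eight of ten of the card's reactions show C1-O2 at 2.27 Å to 2.46 Å; estimate 2.30 Å, calculation 2.28 Å; eight of ten of the card's reactions show N8-C4 at 1.66 Å to 1.78 Å; estimate 1.76 Å, calculation 1.77 Å.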